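Which bonds have to be made and broken in `[H]/[N:3]=[C:2](\C)NC(C)(C)[C:1](=O)[CH3:5]>>CC1(C)N[C:2](C)([CH3:5])[NH:3][C:1]1=O`, how does the barrier of this step read in two kinds of calculation, and what allowance does that leave for a next step of its class?

The steps of one class all share one pattern of changing bonds between the same elements; in this step a carbon-carbon bond forms, a carbon-nitrogen bond forms, a carbon-carbon bond breaks and a carbon-nitrogen double bond becomes a single bond; the members are steps that start from one molecule, taken from a public data set and computed anew. The class takes in which changing bonds share an atom and leaves out all else in a structure; in size the members go up to 10 non-hydrogen atoms.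

The bonds to be made are C2-C5 and N3-C1; the bond to be broken is C5-C1, and C2-N3 drops to a single bond. The reactant is an open-chain amidine that also carries a ketone. C2 is the amidine carbon: it bears a methyl group, the doubly bonded N3 and a second nitrogen. N3 bears one hydrogen and ends the chain on that side. The second nitrogen also bears one hydrogen and is bonded to a quaternary carbon with two methyl groups. That quaternary carbon is joined to C1, the carbonyl carbon of the ketone, and C1 has the methyl carbon C5 as its other substituent. C1 and C2 are separated in the chain by the quaternary carbon and the second nitrogen. Neither the reactant nor the product carries a formal charge. At the saddle point the reacting atoms C1, C5, C2 and N3 form a ring of four atoms. The product holds a five-membered ring made of C1, N3, C2, the second nitrogen and the quaternary carbon. In it, C2 bears two methyl groups, C5 being one of them, and two nitrogens, and C1 is now the carbonyl carbon of an amide whose nitrogen is N3.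

Gas phase, electronic energies, barriers from the minimum at the reactant end of the path; the geometries come from B3LYP-D3(BJ)/def2-SVP. This step's barrier reads 64.7 kcal/mol at B3LYP-D3(BJ)/def2-SVP and 67.2 kcal/mol at ωB97M-V/def2-TZVP, a move by +2.5 kcal/mol. For that change the class's median is -0.3 kcal/mol over 101 steps computed alike; eight of ten lie between -3.8 kcal/mol and +4.2 kcal/mol; this step lies inside that span. In the median the class hardly moves, by -0.3 kcal/mol: what matters is the allowance; the barrier at ωB97M-V/def2-TZVP of a next step computed alike is estimated by its barrier at B3LYP-D3(BJ)/def2-SVP with the class's median added, give or take 4.5 kcal/mol: of the steps counted, eight of ten or more bear that out. This step itself: 64.7 kcal/mol at B3LYP-D3(BJ)/def2-SVP against 67.2 kcal/mol at ωB97M-V/def2-TZVP, 2.5 kcal/mol apart; with the median added 64.4 kcal/mol, 2.8 kcal/mol apart: within the allowance; here the barrier at B3LYP-D3(BJ)/def2-SVP taken as it is lies nearer than the sum. The 101 steps counted include this step.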